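`C[C:7](=O)[N:5](C)/[CH:4]=[N:8]/C(F)F`

In the reactant three groups sit on N5: an acetyl group, bound through its carbonyl carbon C7, a methyl group, and the carbon C4, which carries one hydrogen. The neighbouring nitrogen N8 is doubly bonded to C4 and carries a difluoromethyl group. The step as drawn is `C[C:7](=O)[N:5](C)/[CH:4]=[N:8]/C(F)F>>C[C:7](=O)[N:8](C(F)F)/[CH:4]=[N:5]/C`. The step drawn here, read from left to right, is a 1,3-shift of an acyl group between the two nitrogens of an amidine. Both molecules are open chains: neither contains a ring. The acetyl carbon C7 passes from N5 to N8: C7-N8 forms and C7-N5 breaks. N5-C4 rises to a double bond and C4-N8 drops to a single bond. The product has N8 as the nitrogen with three carbon neighbours: C7, C4 and the carbon of the difluoromethyl group. N5 in the product has two neighbours, the doubly bonded C4 and its methyl carbon. No structure was relaxed in a solvent model: each such model acts on the gas-phase geometries as they are; barriers are heights above the reactant at its lowest located minimum; the barriers told here are electronic energies, all at B3LYP-D3(BJ)/def2-SVP. In the gas phase this step's barrier is 41.3 kcal/mol; in a conductor-like polarizable continuum model of acetonitrile it is 41.4 kcal/mol: a change of +0.1 kcal/mol. Looking at all 86 counted steps of this class, the shifts centre on a median of -2.1 kcal/mol, with eight of ten inside -3.8 kcal/mol to -0.8 kcal/mol; this step is one of the counted; it lies above that span. Turning to a further step of this class, the barrier in the conductor-like model of acetonitrile is estimated as the one in the gas phase less 2.1 kcal/mol; the margin that goes with the estimate is 1.7 kcal/mol, the span's greatest distance from the median; the margin tells how well the one medium's barrier can stand in for the other's, nothing on the continuum model's accuracy; with 1.7 kcal/mol of margin on 2.1 kcal/mol, eight cases of ten share the sign of the shift, while its size runs from -3.8 kcal/mol to -0.8 kcal/mol. Carried out on this step, the rule gives 41.3 kcal/mol less 2.1 kcal/mol, that is 39.2 kcal/mol; computed in the conductor-like model of acetonitrile, the barrier is 41.4 kcal/mol, and that leaves 2.2 kcal/mol, outside the margin; without the 2.1 kcal/mol of the rule the gap is 0.1 kcal/mol, the smaller of the two: here the 2.1 kcal/mol takes the estimate further off.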